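I start from the drawing: `[CH:9]#[N+:8][O-:5].C[C@H](Br)[CH:6]=[O:2]>>C[C@H](Br)[C@@H:6]1[O:5][N:8]=[CH:9][O:2]1`. Two bonds have to form, C9-O2 and O5-C6. O2-C6 drops to a single bond. C9-N8 is drawn triple on the left and double on the right. Nothing has to break outright. The product carries a ring of five atoms: C6, O5, N8, C9 and O2.

The step drawn here, read from left to right, is a 1,3-dipolar cycloaddition of a nitrile oxide to a carbonyl group.

Now my question. How high is the barrier of this step? One saddle point can carry several numbers, and each of them is correct. Which kind of energy do I mean? From which starting point do I count? I settle the convention now: what follows is electronic energy at ωB97M-V/def2-TZVP on geometries from B3LYP-D3(BJ)/def2-SVP in the gas phase, with each barrier counted from the separated molecules, wherever nothing else is named.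

The bare climb comes out as a barrier of 14.6 kcal/mol at ωB97M-V/def2-TZVP//B3LYP-D3(BJ)/def2-SVP in the gas phase, in electronic energy, above the separated molecules. That is my reference, and I go up the ladder from it one rung at a time.

Zero-point energy is the next rung. With it the step has a barrier of 16.1 kcal/mol at ωB97M-V/def2-TZVP//B3LYP-D3(BJ)/def2-SVP in the gas phase, in electronic energy with zero-point energy, above the separated molecules.

The enthalpy of activation is the heat content of the saddle point minus that of the starting molecules, with vibrational and thermal terms added to the electronic energy. In enthalpy the step has a barrier of 15.1 kcal/mol at ωB97M-V/def2-TZVP//B3LYP-D3(BJ)/def2-SVP in the gas phase, in enthalpy, above the separated molecules.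

Now free energy. The harmonic treatment gives a barrier of 27.1 kcal/mol at ωB97M-V/def2-TZVP//B3LYP-D3(BJ)/def2-SVP in the gas phase, in free energy (harmonic, 1 atm), above the separated molecules. I take the low modes next. Treated after Grimme, they give a barrier of 27.6 kcal/mol at ωB97M-V/def2-TZVP//B3LYP-D3(BJ)/def2-SVP in the gas phase, in free energy (low modes after Grimme, 1 atm), above the separated molecules.

The standard state is the last rung. I switch to the molar state. The harmonic treatment then gives a barrier of 25.2 kcal/mol at ωB97M-V/def2-TZVP//B3LYP-D3(BJ)/def2-SVP in the gas phase, in free energy (harmonic, 1 M), above the separated molecules. With the low modes after Grimme the step has a barrier of 25.7 kcal/mol at ωB97M-V/def2-TZVP//B3LYP-D3(BJ)/def2-SVP in the gas phase, in free energy (low modes after Grimme, 1 M), above the separated molecules.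

Now the starting point. So far I have counted from the separated molecules. The two partners also form a complex, and that minimum is a zero of its own. From there the step has a barrier of 18.9 kcal/mol at ωB97M-V/def2-TZVP//B3LYP-D3(BJ)/def2-SVP in the gas phase, in electronic energy, above the complex of the two partners. The same zero, taken in free energy, gives a barrier of 22.4 kcal/mol at ωB97M-V/def2-TZVP//B3LYP-D3(BJ)/def2-SVP in the gas phase, in free energy (harmonic, 1 M), above the complex of the two partners.

I still want the distance between the two zeros.

Counted from the complex of the two partners the barrier in electronic energy at B3LYP-D3(BJ)/def2-SVP in the gas phase is 5.4 kcal/mol higher than counted from the separated molecules. Keep basis-set superposition in mind: with a double-zeta basis, partners that sit close use each other's basis functions, so the complex and the saddle point both come out a few kcal/mol too low relative to the separated molecules.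

Last, I ask where the step leads.

The step shows a reaction energy of -27.3 kcal/mol at B3LYP-D3(BJ)/def2-SVP in the gas phase, in electronic energy, between the minima at the two ends of the path.

The path ends on a reaction energy of -35.8 kcal/mol at ωB97M-V/def2-TZVP//B3LYP-D3(BJ)/def2-SVP in the gas phase, in electronic energy, between the minima at the two ends of the path.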